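Question: for the step below, how high is the barrier, and how far does the number differ from one level of theory to another?

The reaction as drawn is `C[c:9]1[n:7][n:5][n:8](C(F)F)[n:1]1>>C[C:9]#[N+:1][N-:8]C(F)F.[N:7]#[N:5]`. The ring on the left has five atoms, one carbon and four nitrogens: C9, N7, N5, N8 and N1. A methyl group sits on C9 and a difluoromethyl group sits on N8. N1 stands between these two substituted ring atoms and stays bonded to both. N7 and N5 form the other side of the ring. C9-N7 breaks, and N8-N5 breaks. N7 and N5 leave as a separate molecule, drawn with a triple bond. The remaining chain runs from the methyl group through C9, N1 and N8 to the difluoromethyl group, with C9-N1 drawn as a triple bond, a formal positive charge on N1 and a formal negative charge on N8.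

As drawn, from left to right, this step is a loss of dinitrogen from a 2,5-disubstituted tetrazole to a nitrile imine.

The drawing carries no energy. What number belongs to the saddle point at the level of its own geometry, and what do the other levels make of the same structures? The saddle point and the minima on both sides were optimised at B3LYP-D3(BJ)/def2-SVP, and every other level here is a single point on those structures. Unless something else is named, an energy here is an electronic energy at B3LYP-D3(BJ)/def2-SVP in the gas phase, and a barrier is counted from the reactant at its lowest located minimum.

The shifts come before the barriers. For the first single point in the series, set against B3LYP-D3(BJ)/def2-SVP, B3LYP/6-31G(d)//B3LYP-D3(BJ)/def2-SVP moves the barrier, counted from the reactant at its lowest located minimum, by 0.7 kcal/mol, which counts as about the same, both in electronic energy in the gas phase. The second changes the functional and keeps the basis set of the geometry's level: set against B3LYP-D3(BJ)/def2-SVP, PBE0-D3(BJ)/def2-SVP//B3LYP-D3(BJ)/def2-SVP raises the barrier, counted from the reactant at its lowest located minimum, by 8.4 kcal/mol, both in electronic energy in the gas phase. The third keeps that second functional and changes the basis set: set against B3LYP-D3(BJ)/def2-SVP, PBE0-D3(BJ)/def2-TZVP//B3LYP-D3(BJ)/def2-SVP raises the barrier, counted from the reactant at its lowest located minimum, by 5.5 kcal/mol, both in electronic energy in the gas phase. The fourth has a functional and a basis set of its own: set against B3LYP-D3(BJ)/def2-SVP, ωB97X-D/6-311+G(d,p)//B3LYP-D3(BJ)/def2-SVP raises the barrier, counted from the reactant at its lowest located minimum, by 5.0 kcal/mol, both in electronic energy in the gas phase.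

Now the barriers themselves, with the geometry's own level in front and the others in the same order: the barrier in electronic energy above the reactant at its lowest located minimum in the gas phase, always with the saddle point and the minima on both sides as optimised at B3LYP-D3(BJ)/def2-SVP, comes to 35.9 kcal/mol at B3LYP-D3(BJ)/def2-SVP, 35.1 kcal/mol at B3LYP/6-31G(d), 44.3 kcal/mol at PBE0-D3(BJ)/def2-SVP, 41.4 kcal/mol at PBE0-D3(BJ)/def2-TZVP and 40.9 kcal/mol at ωB97X-D/6-311+G(d,p).

What separates the two sides of the equation once the molecules stand apart? The geometry's own level comes first, with a reaction energy in electronic energy between the separate, relaxed molecules of the two sides at B3LYP-D3(BJ)/def2-SVP in the gas phase that comes to 16.1 kcal/mol. Next stands a reaction energy in electronic energy between the separate, relaxed molecules of the two sides at B3LYP/6-31G(d)//B3LYP-D3(BJ)/def2-SVP in the gas phase that comes to 14.1 kcal/mol. Then comes a reaction energy in electronic energy between the separate, relaxed molecules of the two sides at PBE0-D3(BJ)/def2-SVP//B3LYP-D3(BJ)/def2-SVP in the gas phase that comes to 25.8 kcal/mol. The third single point gives a reaction energy in electronic energy between the separate, relaxed molecules of the two sides at PBE0-D3(BJ)/def2-TZVP//B3LYP-D3(BJ)/def2-SVP in the gas phase that comes to 20.1 kcal/mol. The fourth gives a reaction energy in electronic energy between the separate, relaxed molecules of the two sides at ωB97X-D/6-311+G(d,p)//B3LYP-D3(BJ)/def2-SVP in the gas phase that comes to 14.8 kcal/mol.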